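The first thought on seeing `N#Cc1ccc([Se@@:1]([CH2:6][CH3:7])=[O:4])cc1>>[CH2:7]=[CH2:6].N#Cc1ccc([Se:1][OH:4])cc1` would go to the oxygen on selenium, and the forecaster pictured that oxygen reaching back for a hydrogen on the carbon beta to selenium. The step drawn here, read from left to right, is a selenoxide syn elimination.

The structures on the left can be read directly. Se1 carries O4, an aryl ring with a cyano group para to selenium, and an ethyl group joined through C6. The terminal carbon of that ethyl group is C7, and H7 is one of its hydrogens. Going from left to right, H7-O4 forms, H7-C7 breaks, C6-Se1 breaks and Se1-O4 drops from a double to a single bond. The two carbons of the ethyl group leave as `[CH2:7]=[CH2:6]`, in which C7-C6 is drawn as a double bond. The remaining fragment is `N#Cc1ccc([Se:1][OH:4])cc1`, where O4 is bonded to Se1 and carries the former H7. The aryl ring and its cyano group appear unaltered on the right.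

The forecaster reasoned that the selenium-oxygen linkage was strongly polarized, so that the oxygen would be basic toward the beta hydrogen. It also judged the selenium-carbon bond to be long and weak from the outset. The para cyano group was expected to draw electron density from selenium and make it a better leaving group, which should lower the barrier a little. From these considerations the forecaster inferred a value for the free-energy barrier. It expected the step to be roughly thermoneutral or mildly exergonic, and it reasoned that the transition state should therefore lie near the middle of the path. The forecaster expected C6-Se1 to be stretched well beyond its normal length at that point. It expected the forming H7-O4 bond to be still longer there than in the product.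

The calculation can now be taken one question at a time, and the height of the step comes first. Unless the sentence names something else, read every energy as free energy (harmonic, 1 atm) at ωB97M-V/def2-TZVP on geometries from B3LYP-D3(BJ)/def2-SVP in the gas phase and every barrier as measured from the reactant at its lowest located minimum. For the climb from `CC[Se@@](=O)c1ccc(C#N)cc1`, the calculation gives a barrier of 23.2 kcal/mol at ωB97M-V/def2-TZVP//B3LYP-D3(BJ)/def2-SVP in the gas phase, in free energy (harmonic, 1 atm), above the reactant at its lowest located minimum, and the blind forecast of 22.0 kcal/mol for the barrier in free energy (harmonic, 1 atm) above the reactant at its lowest located minimum at ωB97M-V/def2-TZVP//B3LYP-D3(BJ)/def2-SVP in the gas phase turned out 1.2 kcal/mol too low, which counts as a hit. Across the whole step it has a -8.7 kcal/mol reaction energy at ωB97M-V/def2-TZVP//B3LYP-D3(BJ)/def2-SVP in the gas phase, in free energy (harmonic, 1 atm), between the separate, relaxed molecules of the two sides. The path has a single stage.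

The geometry comes next, beginning with the bond to the departing carbon. The optimised structure on the left has a C6-Se1 distance of 2.00 Å at the reactant end of the path. Next comes a C6-Se1 distance of 2.52 Å at the transition state. The forecast of 2.38 Å for C6-Se1 turned out 0.14 Å too short, which counts as a hit.

The hydrogen in transit is the second matter. On the right, the optimised structure has an H7-O4 distance of 0.98 Å at the product end of the path. The computed saddle point has an H7-O4 distance of 1.32 Å at the transition state; the forecast of 1.30 Å for H7-O4 turned out 0.02 Å too short, which counts as a hit. The bond that H7 leaves runs from an H7-C7 distance of 1.10 Å at the reactant end of the path to an H7-C7 distance of 1.30 Å at the transition state.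

Bond orders and charges give a second view of the same structure. Bond orders are Wiberg bond orders in the IAO basis and charges are IAO charges, at B3LYP-D3(BJ)/def2-SVP. The transferring hydrogen is shared between an H7-O4 bond order of 0.37 at the transition state and an H7-C7 bond order of 0.52. Along the path H7-C7 and H7-O4 change together. The bond order of C6-Se1 at the transition state, 0.43, is smaller than that of H7-C7, 0.52. Between the two carbons the calculation finds a C7-C6 bond order of 1.37 at the transition state.

The charges are best read atom by atom, from the left-hand structure onward. Selenium begins as Se1 with a charge of 1.09 e at the reactant end of the path and continues as Se1 with a charge of 0.73 e at the transition state. The oxygen begins as O4 with a charge of -0.87 e at the reactant end of the path and continues as O4 with a charge of -0.71 e at the transition state.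

That leaves the position of the saddle point along the path. C6-Se1 has covered 50% of the way to its product bond order, and the three forming and breaking bonds have made 47% of their change in bond order on average. The calculation also yields a synchronicity of 0.97 at the transition state, and at the transition state, H7-O4, H7-C7 and C6-Se1 are about equally far along. The blind forecast that the transition state would be central holds: the saddle point is central.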